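Student: Which bonds have to be made, and which have to change, in `C[C:6](C#N)=[N+:7]=[N-:4].C1CC[C:3](=[S:5])CC1>>C[C@@:6]1(C#N)[N:7]=[N:4][C:3]2(CCCCC2)[S:5]1`?

Tutor: Two bonds have to be made: C6-S5 and N4-C3. As drawn, from left to right, this step is a 1,3-dipolar cycloaddition of a diazo compound to a thiocarbonyl group. Let us take the two molecules one at a time. The diazo compound is `C[C:6](C#N)=[N+:7]=[N-:4]`. Its carbon C6 carries a methyl group and a cyano group, and a double bond joins it to N7. N7 bears a formal plus charge and is joined in turn to the terminal nitrogen N4, which bears a formal minus charge. So C6, N7 and N4 form an unbranched chain. The thiocarbonyl compound is `[S:5]=[C:3]1CCCCC1`, cyclohexanethione: a six-membered carbon ring in which C3 carries a double bond to the sulfur atom S5. C3 has two ring methylene groups beside it and bears no hydrogen.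

Now look at where the new bonds go. C6, at one end of the chain, takes S5, and N4, at the other end, takes C3. C6-N7 drops to a single bond, and S5-C3 drops to a single bond. N7-N4 is drawn as a double bond on both sides of the arrow, and both formal charges are gone from the product.

What is new in the product is a five-membered ring of C6, N7, N4, C3 and S5. C6 now bears its methyl group, its cyano group, N7 and S5, and it is a stereocentre. C3 now bears S5 and N4 beside its two ring carbons, and it is the spiro atom shared by the new ring and the six-membered ring.

Geometries from B3LYP-D3(BJ)/def2-SVP; on them electronic energies in the gas phase, barriers from the separated molecules. At M06-2X/def2-TZVP this step's barrier is 9.0 kcal/mol, at ωB97M-V/def2-TZVP 7.5 kcal/mol: a move by -1.5 kcal/mol. Of its class 30 steps are computed alike: for them that move has a median of -1.0 kcal/mol, and eight of ten lie between -1.6 kcal/mol and -0.4 kcal/mol: this step lies inside that span. In eight of ten or more of these steps the class's median, added to the barrier at M06-2X/def2-TZVP, gave the barrier at ωB97M-V/def2-TZVP to within 0.6 kcal/mol: on a next step of the class computed alike allow for that much. For this step the sum is 8.0 kcal/mol and the barrier at ωB97M-V/def2-TZVP 7.5 kcal/mol: 0.5 kcal/mol apart, within the allowance; without the median added the miss is 1.5 kcal/mol; this step is one of the 30 steps counted.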